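The hydrogen member: `C=C[C:9]#[N+:3][O-:5].[CH2:2]=[S:7]>>C=C[C:9]1=[N:3][O:5][CH2:2][S:7]1`

The methoxymethyl member: `C=C[C:9]#[N+:3][O-:5].COC[CH:2]=[S:7]>>C=C[C:9]1=[N:3][O:5][C@H:2](COC)[S:7]1`

Taken from left to right as drawn, each of the two reactions is a 1,3-dipolar cycloaddition of a nitrile oxide to a thiocarbonyl group.

Same nitrile oxide on the left of both: vinyl group on C9, positive formal charge on N3, negative one on O5. Each left-hand side pairs it with a thiocarbonyl partner, C2 doubly bonded to S7. The hydrogen member's partner has two hydrogens on C2; the methoxymethyl member's partner has one hydrogen and the methoxymethyl group there. Each right-hand side is a single neutral molecule, a five-membered ring running C9, N3, O5, C2, S7 and back to C9.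

New on the right, for both members: the C9-S7 bond and the O5-C2 bond. No link between labelled atoms is gone outright. C9-N3 is triple on the left and double on the right, S7-C2 drops to a single bond, and the formal charges on N3 and O5 are gone.

The changed group: one hydrogen on C2 in the hydrogen member is a methoxymethyl group in the methoxymethyl member. It sits on C2 itself on both sides, directly on an atom whose bonds change: on the left on the thiocarbonyl carbon, on the right on the ring carbon between O5 and S7. Its methylene carbon is what touches C2; its ether oxygen and methyl group lie beyond that, outside the ring.

A reaction energy is, for both members, the difference between the separate, relaxed molecules of the two sides, left-hand side subtracted from right-hand side; the four numbers rest on the structures optimised at B3LYP-D3(BJ)/def2-SVP, on which the harmonic frequencies are computed at the same level; what is compared throughout is the reaction energy at B3LYP-D3(BJ)/def2-SVP in the gas phase; lower means more negative or less positive, and a lower member is named only where the two differ by more than 1.0 kcal/mol; a molecule's zero-point-corrected energy takes in, beside the electronic energy, the energy that its harmonic vibrations keep at absolute zero.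

In electronic energy the hydrogen member shows a reaction energy of -43.7 kcal/mol, the methoxymethyl member one of -44.1 kcal/mol: too close to call, the difference being 0.4 kcal/mol.

In the zero-point-corrected energy, -39.3 kcal/mol is computed as the reaction energy of the hydrogen member, -40.4 kcal/mol as that of the methoxymethyl member; the methoxymethyl member's reaction energy is the lower of the two, by 1.1 kcal/mol.

The difference, the methoxymethyl member's reaction energy less the hydrogen member's, is itself a reaction energy: that of a formal exchange, the methoxymethyl member's reaction run forwards and the hydrogen member's run backwards.

As the kind of energy changes, the hydrogen member's reaction energy shifts by +4.4 kcal/mol, the methoxymethyl member's by +3.7 kcal/mol; the difference was -0.4 kcal/mol and becomes -1.1 kcal/mol: a change of 0.7 kcal/mol.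

For 83 counted pairs from 59 reactions of the class, the median shift of a reaction energy is 3.6 kcal/mol in size, the median change of a difference 0.8 kcal/mol; eight in ten differences change by 1.2 kcal/mol or less; a lower member is named in electronic energy in 55 pairs; in the zero-point-corrected energy that member stays lower in 52, gives way in none, and the call is too close in 3; the pairs counted for the class include this pair.

Looking ahead to the next pair of this class, the difference in electronic energy is kept as the estimate in the zero-point-corrected energy, with 1.2 kcal/mol either way covering eight cases out of ten; the lower member stays the lower in 52 of 55 pairs that can be ranked; a difference changes by 0.8 kcal/mol in the median, a reaction energy on its own shifts by 3.6 kcal/mol: at least twice as much; the counts compare one setting with the other and give no verdict on the harmonic treatment.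

The rule, applied to this pair, misses by 0.7 kcal/mol, within the 1.2 kcal/mol allowed; the call is too close in electronic energy; in the zero-point-corrected energy the lower reaction energy belongs to the methoxymethyl member.

How often such an estimate holds was counted on some computed cases of the class; for further cases it may hold less often.

With the geometries unchanged, a better level, ωB97M-V/def2-TZVP, gives electronic reaction energies of -51.1 kcal/mol for the hydrogen member and -50.9 kcal/mol for the methoxymethyl member.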